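Notes on the step `COC(=O)c1ccc([C@H:1]2[CH:2]=[CH:3][CH2:8][S@@:9](=O)[O:7]2)cc1>>COC(=O)c1ccc(/[CH:1]=[CH:2]/[CH:3]=[CH2:8])cc1.O=[S:9]=[O:7]`, starting from what sits at the reacting atoms. C1 carries one hydrogen and a benzene ring, and that ring has a methyl ester para to C1. C2 and C3 carry one hydrogen each and share the double bond of the sultine ring. C8 is a methylene group between C3 and S9. S9 carries a doubly bonded oxygen outside the ring, and O7 links S9 to C1.

The step drawn here, read from left to right, is a retro-hetero-Diels-Alder loss of sulfur dioxide from a sultine to a diene.

Left side, one molecule: `COC(=O)c1ccc([C@H:1]2[CH:2]=[CH:3][CH2:8][S@@:9](=O)[O:7]2)cc1`, a six-membered ring with stereocentres drawn at C1 and S9. Right side, two molecules. One is the open-chain diene `[CH2:8]=[CH:3]/[CH:2]=[CH:1]/c1ccc(C(=O)OC)cc1`, with the aryl group on C1 at one end and C8 as a terminal methylene at the other, and the C1-C2 double bond is drawn trans. The other is sulfur dioxide, `O=[S:9]=[O:7]`, made up of S9, O7 and the oxygen that was already doubly bonded to sulfur.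

Two ring bonds are gone on the product side: C8-S9 breaks and C1-O7 breaks. No two atoms that stood apart in the ring become bonded to each other. What is new on the right is a change in bond type between neighbours. C8-C3 rises to a double bond, and C2-C1 rises to a double bond. C3-C2 drops to a single bond. O7-S9 rises to a double bond. C1 then has the hydrogen, the aryl group and C2 as its neighbours, and C8 has two hydrogens and C3. Neither C1 nor S9 is a stereocentre on the product side.

Reaction energies are differences between the separate, relaxed molecules of the two sides; one set of geometries, optimised at B3LYP-D3(BJ)/def2-SVP, serves both levels; electronic energies in the gas phase are used throughout.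

At M06-2X/def2-TZVP this step's reaction energy is 6.1 kcal/mol; at ωB97M-V/def2-TZVP it is 5.1 kcal/mol; that is a shift of -1.0 kcal/mol.

For this class (326 counted steps), shifts run from -2.5 kcal/mol to -1.1 kcal/mol in eight cases of ten, with a median of -2.0 kcal/mol; this step, one of those counted, lies over that span.

For a further step of this class, take 2.0 kcal/mol off the value at M06-2X/def2-TZVP, and the result estimates its reaction energy at ωB97M-V/def2-TZVP; the margin is 0.9 kcal/mol, as far as that span reaches from the median; that margin is on the change of level alone.

On this step: 6.1 kcal/mol less 2.0 kcal/mol gives 4.1 kcal/mol, against 5.1 kcal/mol at ωB97M-V/def2-TZVP, 1.0 kcal/mol away, outside the margin.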